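How high is the barrier of this step, and which number does that phrase stand for? In `C[C:2]([CH:4]=[CH2:1])=[CH2:5].Fc1cccc(C[CH:8]=[O:6])c1>>C[C:2]1=[CH:4][CH2:1][O:6][C@H:8](Cc2cccc(F)c2)[CH2:5]1`, a methyl group sits on C2, next to both C4 and C5, C1 and C5 are unsubstituted methylene ends, and C8, the aldehyde carbon, bears a methylene group linked to a benzene ring with a fluorine in the meta position. The step drawn here, read from left to right, is a hetero-Diels-Alder reaction of a diene with a heterodienophile. C5-C8 and C1-O6 are the two new bonds, and they close a six-membered ring. C8-O6 drops to a single bond, C2-C4 rises to a double bond, and C5-C2 and C4-C1 each drop to a single bond. At the transition state the reacting atoms form a ring of six atoms, and the path is exo.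

The forecaster reasoned that the arylmethyl group was not conjugated with the carbonyl. The forecaster judged this unactivated carbonyl a poor partner because its carbon-oxygen pi bond was strong. The barrier should therefore stand above that of an activated alkene. The reaction energy was expected to come from trading two pi bonds for two single bonds. The strong carbonyl pi bond should shrink the gain, but the step should still release energy.

Unless something else is named, an energy here is an electronic energy at ωB97M-V/def2-TZVP on geometries from B3LYP-D3(BJ)/def2-SVP in the gas phase and a barrier is counted from the separated molecules. On that footing the calculation gives a 24.1 kcal/mol barrier in electronic energy above the separated molecules at ωB97M-V/def2-TZVP//B3LYP-D3(BJ)/def2-SVP in the gas phase. The blind forecast of 29.0 kcal/mol for the barrier in electronic energy above the separated molecules at ωB97M-V/def2-TZVP//B3LYP-D3(BJ)/def2-SVP in the gas phase proved 4.9 kcal/mol too high.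

Zero-point energy leads to a 25.8 kcal/mol barrier in electronic energy with zero-point energy above the separated molecules at ωB97M-V/def2-TZVP//B3LYP-D3(BJ)/def2-SVP in the gas phase. The enthalpy counterpart is a 25.0 kcal/mol barrier in enthalpy above the separated molecules at ωB97M-V/def2-TZVP//B3LYP-D3(BJ)/def2-SVP in the gas phase. Free energy brings a 39.5 kcal/mol barrier in free energy (harmonic, 1 atm) above the separated molecules at ωB97M-V/def2-TZVP//B3LYP-D3(BJ)/def2-SVP in the gas phase. With the low modes treated after Grimme, the figure becomes a 40.1 kcal/mol barrier in free energy (low modes after Grimme, 1 atm) above the separated molecules at ωB97M-V/def2-TZVP//B3LYP-D3(BJ)/def2-SVP in the gas phase. The standard state of a free energy for a dissolved species is the fixed reference concentration at which that species is counted, a mole per litre in place of the pressure of an atmosphere. That choice gives a 37.6 kcal/mol barrier in free energy (harmonic, 1 M) above the separated molecules at ωB97M-V/def2-TZVP//B3LYP-D3(BJ)/def2-SVP in the gas phase and a 38.2 kcal/mol barrier in free energy (low modes after Grimme, 1 M) above the separated molecules at ωB97M-V/def2-TZVP//B3LYP-D3(BJ)/def2-SVP in the gas phase.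

The level of theory is the next thing to vary: one set of structures, the saddle point and the minima on both sides as optimised at B3LYP-D3(BJ)/def2-SVP, gives a barrier in electronic energy above the separated molecules in the gas phase of 17.7 kcal/mol at B3LYP-D3(BJ)/def2-SVP, 17.0 kcal/mol at B3LYP-D3(BJ)/6-31G(d), 23.2 kcal/mol at M06-2X/6-311+G(d,p), 15.7 kcal/mol at PBE0-D3(BJ)/def2-SVP and 24.1 kcal/mol at ωB97M-V/def2-TZVP. Taken one at a time, from B3LYP-D3(BJ)/def2-SVP to M06-2X/6-311+G(d,p)//B3LYP-D3(BJ)/def2-SVP the barrier, counted from the separated molecules, rises by 5.5 kcal/mol; both barriers are in electronic energy in the gas phase. From B3LYP-D3(BJ)/def2-SVP to PBE0-D3(BJ)/def2-SVP//B3LYP-D3(BJ)/def2-SVP the barrier, counted from the separated molecules, falls by 2.0 kcal/mol; both barriers are in electronic energy in the gas phase. From B3LYP-D3(BJ)/def2-SVP to B3LYP-D3(BJ)/6-31G(d)//B3LYP-D3(BJ)/def2-SVP the barrier, counted from the separated molecules, moves by 0.7 kcal/mol: the two values count as about the same; both barriers are in electronic energy in the gas phase.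

Solvent models close the comparison: going from the gas phase to a conductor-like polarizable continuum model of acetonitrile at B3LYP-D3(BJ)/def2-SVP, in electronic energy, raises the barrier, counted from the separated molecules, by 1.4 kcal/mol, and going from the gas phase to the SMD (solvation model based on density) continuum model of acetonitrile at B3LYP-D3(BJ)/def2-SVP, in electronic energy, raises the barrier, counted from the separated molecules, by 1.5 kcal/mol. For the other medium, going from the gas phase to a conductor-like polarizable continuum model of toluene at B3LYP-D3(BJ)/def2-SVP, in electronic energy, moves the barrier, counted from the separated molecules, by 0.8 kcal/mol: the two values count as about the same, and going from the gas phase to the SMD (solvation model based on density) continuum model of toluene at B3LYP-D3(BJ)/def2-SVP, in electronic energy, raises the barrier, counted from the separated molecules, by 1.1 kcal/mol.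

The step leads to the dihydropyran ring. It has a reaction energy that comes to -25.4 kcal/mol in electronic energy between the minima at the two ends of the path at B3LYP-D3(BJ)/def2-SVP in the gas phase. It also has a reaction energy that comes to -26.8 kcal/mol in electronic energy between the minima at the two ends of the path at ωB97M-V/def2-TZVP//B3LYP-D3(BJ)/def2-SVP in the gas phase. The calculation adds a reaction energy that comes to -29.2 kcal/mol in electronic energy between the separate, relaxed molecules of the two sides at ωB97M-V/def2-TZVP//B3LYP-D3(BJ)/def2-SVP in the gas phase. The blind forecast of -20.0 kcal/mol for the reaction energy in electronic energy between the separate, relaxed molecules of the two sides at ωB97M-V/def2-TZVP//B3LYP-D3(BJ)/def2-SVP in the gas phase proved 9.2 kcal/mol too high.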